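The one bond that has to be broken in `CO[C@@:6]1(C[Si](C)(C)C)[CH:2]=[CH:5][C:9]1=O>>CO/[C:6](C[Si](C)(C)C)=[CH:2]/[CH:5]=[C:9]=O` is C9-C6. No bond has to be made between atoms that are unconnected in the reactant. As drawn, from left to right, this step is an electrocyclic ring opening of a cyclobutenone to a vinylketene. The reactant is a four-membered carbon ring made up of C6, C2, C5 and C9. C9 is the carbonyl carbon of the ring, and its two ring neighbours are C5 and C6. C2 and C5 each carry one hydrogen and are joined by the one carbon-carbon double bond of the ring. C6 is a quaternary ring carbon: beyond C2 and C9 it bears a methoxy group and a trimethylsilylmethyl group, and it is the one stereocentre of the molecule. The silicon of that second group is joined to C6 through a methylene carbon and carries three methyl groups. Both substituents stay on C6 throughout the step, with their own bonds unchanged.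

C9-C6 is the ring bond between the carbonyl carbon and the quaternary carbon. C9-C5 rises to a double bond. C2-C6 rises to a double bond. C5-C2 drops to a single bond. The product is an open chain with no ring and no stereocentre. New in it are a ketene unit, in which C9 bears double bonds to C5 and to its oxygen, and an enol ether double bond, C2-C6, at which C6 now carries the methoxy and trimethylsilylmethyl groups. As drawn, the methoxy group stands trans to C5 across that double bond.

In this class one molecule passes through the saddle point; level, geometries and harmonic frequencies: B3LYP-D3(BJ)/def2-SVP; an ideal gas, 298.15 K, 1 atm; barriers count from the reactant at its lowest located minimum. Added here are the changes in zero-point energy and thermal enthalpy and the entropy term, which is minus the temperature times the change in entropy. In electronic energy 24.4 kcal/mol, in free energy 22.2 kcal/mol: this reaction's correction comes to -2.2 kcal/mol. One molecule keeps its translation and nearly all its rotation: the entropy term alone comes to -0.6 kcal/mol. In the 606 reactions counted for this class the median correction is -1.8 kcal/mol, four in five from -2.4 kcal/mol to -1.3 kcal/mol; here it lies inside that range. Taking 1.8 kcal/mol off the electronic barrier of each of these reactions gave the one in free energy to within 0.6 kcal/mol in at least four cases in five: the margin to keep. What the median correction gives here, 22.6 kcal/mol, misses the computed 22.2 kcal/mol by 0.4 kcal/mol: inside the margin.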